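A: The forecaster thought at once of a four-centre fragmentation when it saw `C[C:5](N)([CH:1]=O)[CH:8](C)[CH3:2]`. In the reactant C5 bears the amino group, a methyl group and the formyl carbon C1, and C8 next to it bears the methyl carbon C2.

B: And the products?

A: `C/[C:5](N)=[CH:8]/C` and `O=[CH:1][CH3:2]`. Reading the drawn structures: C5-C1 breaks, C8-C2 breaks, C2-C1 forms, and C5-C8 rises to a double bond. The reacting atoms make a ring of four atoms at the transition state.

B: What did the forecaster make of the cost?

A: The forecaster reasoned that two carbon-carbon single bonds would have to be heavily stretched before the new one gives much back. It expected a very high barrier from that. The forecaster argued that the shifting methyl carbon would be strongly distorted, and that this would add to the cost.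

B: Any relief?

A: The forecaster thought that the amino group on C5 could donate its lone pair where C1 departs. It reasoned that this assistance should bring the barrier toward the bottom of the range it had in mind for four-centre eliminations of this kind.

B: And the geometry?

A: The forecaster pictured the methyl carbon far from both partners. It expected C8-C2 to be substantially broken and C2-C1 to be only beginning to form. The forecaster judged that stretched breaking bonds and a long forming bond, with the methyl group about equally placed between its partners, should make the transition state central.

B: Then let us see the saddle point.

Bond orders (Wiberg, IAO basis) and IAO charges are ours, at B3LYP-D3(BJ)/def2-SVP on the geometries of the RGD1 data set. The saddle point and the energies are that set's own: electronic energies at B3LYP-D3/TZVP in the gas phase, each side as the set optimised it, each molecule on its own. The set assigned the saddle point to this reaction with a trained classifier, and it reports no path followed from it at a DFT level.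

A: Take the bond from the methyl carbon to C8. The optimised saddle point has C8-C2 measuring 2.30 Å at the transition state.

B: On that distance: the forecast of 2.25 Å for C8-C2 is 0.05 Å shorter than the calculated value and counts as a hit.

A: The new bond is the next to ask about. The same structure shows C2-C1 measuring 1.95 Å.

B: The forecast of 2.30 Å for C2-C1 is 0.35 Å longer than the calculated value. What of the formyl carbon and C5?

A: There the comparison is this: C5-C1 at the transition state, 1.66 Å, is shorter than C8-C2, 2.30 Å. The bond orders say the same kind of thing, the bond order of C5-C1 at the transition state, 0.71, is larger than that of C8-C2, 0.30.

B: How far has each bond come in its share of change?

A: Bond by bond: C8-C2 stands at 70% of its change in bond order at the transition state, and C2-C1 stands at 52% of its change in bond order. For the third, C5-C1 stands at 24% of its change in bond order. It thus lags behind the new bond, so the guess that both breaking bonds would be heavily stretched first does not hold.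

B: And the bond between C5 and C8?

A: The calculation finds a C5-C8 bond order of 1.09.

B: What comes out over the three?

A: The three forming and breaking bonds have made 49% of their change in bond order on average, and the analysis assigns a synchronicity of 0.75 at the transition state.

B: As to where the saddle point stands, the blind forecast that the transition state would be central holds: the transition state is central.

A: Now the energies. Between the two sides lies a 12.9 kcal/mol reaction energy.

B: And the way back?

A: The back reaction meets a 66.0 kcal/mol reverse barrier above the separate products.

B: How high is the forward climb?

A: The fragmentation has a barrier above the reactant that comes to 78.8 kcal/mol.

B: For the height, the blind forecast of 98.0 kcal/mol for the barrier lies 19.2 kcal/mol over the calculated value.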